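`C/[N+:2]([CH2-:8])=[CH:7]/C#N.CO[CH:4]=[CH2:5]>>CO[C@H:4]1[C@@H:7](C#N)[N:2](C)[CH2:8][CH2:5]1`

`C/[N+:2]([CH2-:8])=[CH:7]/C#N.C[CH:4]=[CH2:5]>>C[N:2]1[CH2:8][CH2:5][C@H:4](C)[C@@H:7]1C#N`

Taken from left to right as drawn, the one reaction is a 1,3-dipolar cycloaddition of an azomethine ylide to an alkene and so is the other.

Both members share one left-hand partner: a chain of C7, N2 and C8 in which N2 bears a methyl group and a formal positive charge, C8 is a methylene end with a formal negative charge, and C7, joined to N2 by a double bond, bears a cyano group. The other molecule on the left is an alkene with the double bond C4-C5, where C5 is a terminal methylene carbon. On the right-hand side of each reaction stands one molecule, a five-membered ring of N2, C7, C4, C5 and C8, and the formal charges are gone. The right-hand side has two bonds that the left-hand side lacks: C7-C4 and C8-C5 are new bonds. No bond is lost outright; C4-C5 drops to a single bond, and the link between N2 and C7 is drawn single. The one group changed is the substituent on C4: a methoxy group, attached through its oxygen, in the methoxy member, and a methyl group in the methyl member. On both sides it sits directly on C4, an atom whose bonds change, and in the ring C4 stands between C7 and C5.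

Only the kind of energy changes; level and medium stay B3LYP-D3(BJ)/def2-SVP and the gas phase; a difference of 1.0 kcal/mol or less is too close to call; above that, the lower reaction energy is the more negative or less positive one; right-hand side less left-hand side, taken between the separate, relaxed molecules of the two sides: that is either member's reaction energy; structures are not part of the comparison: reactants and products are those of B3LYP-D3(BJ)/def2-SVP, and so are the harmonic frequencies; the conditions behind a free energy are an ideal gas at 1 atm for each molecule, and 298.15 K; where two molecules become one, the free motion of two is traded for vibration in one, and the entropy so lost puts the reaction energy in free energy above the electronic one.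

In electronic energy, -53.3 kcal/mol is computed as the reaction energy of the methoxy member, -56.7 kcal/mol as that of the methyl member: the methyl member is lower in reaction energy by 3.4 kcal/mol.

The methoxy member's reaction energy in free energy amounts to -35.2 kcal/mol, the methyl member's to -37.7 kcal/mol: a difference of 2.5 kcal/mol, and the methyl member lies lower.

The difference, the methyl member's reaction energy less the methoxy member's, is itself a reaction energy: that of a formal exchange, the methyl member's reaction run forwards and the methoxy member's run backwards.

Between electronic energy and free energy the shifts in reaction energy are +18.1 kcal/mol for the methoxy member, +19.0 kcal/mol for the methyl member; that takes the difference from -3.4 kcal/mol to -2.5 kcal/mol: a change of 0.9 kcal/mol.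

In this class, where 381 pairs of 354 reactions are counted, signs aside, the median is 18.6 kcal/mol for a reaction energy's shift and 0.5 kcal/mol for a difference's change, and 1.0 kcal/mol bounds the change in eight pairs out of ten; for the 298 pairs that can be ranked in electronic energy, the ranking in free energy is the same in 278, reversed in none and too close to call in 20; this pair is part of that count.

On a further pair from this class, estimate the difference in free energy by the one in electronic energy; eight times out of ten the two lie within 1.0 kcal/mol; in 278 of the 298 ranked pairs the lower member stays the same; one reaction energy alone shifts by 18.6 kcal/mol in the median, at least double the 0.5 kcal/mol of a difference; what is measured is the change of the kind of energy, not the error of the harmonic treatment.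

This pair: a change of 0.9 kcal/mol in the difference, within the 1.0 kcal/mol that covers eight pairs in ten; the methyl member stays the lower member, in electronic energy and in free energy.

How often such an estimate holds was counted on some computed cases of the class; for further cases it may hold less often.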